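Start with the drawing, and look at which groups sit on the reacting atoms: `CC(=O)/[CH:9]=[N+:2](\C)[CH2-:8].C[C:7](C)=[CH2:5]>>CC(=O)[C@H:9]1[N:2](C)[CH2:8][CH2:5][C:7]1(C)C`. On the left, C9 carries an acetyl group and one hydrogen, and it is bonded to N2, which has a methyl group and a formal positive charge. On the other side of N2 stands C8, a methylene end with a formal negative charge. In the alkene, C5 is a methylene end and C7 carries two methyl groups.

What has to happen? Read the right side: C9 bonds to C7 and C8 bonds to C5, so two bonds form, and C7-C5 and C9-N2 each drop to a single bond. C9, N2, C8, C5 and C7 make up a five-membered ring in the product, and the acetyl group stays on C9.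

The step drawn here, read from left to right, is a 1,3-dipolar cycloaddition of an azomethine ylide to an alkene.

Where does the calculation stand? The saddle point, which has the acetyl carbonyl group s-cis to the reacting C9-N2 double bond, and the minima on both sides were optimised at B3LYP-D3(BJ)/def2-SVP. Every other level you meet today is a single point on those geometries. So two questions are open. How high is the barrier at each level, and what does each level give for the reaction energy?

The setting, unless another is named: electronic energy, B3LYP-D3(BJ)/def2-SVP, the gas phase, with a barrier measured from the separated molecules. For the geometry's own level, the calculation gives a 2.2 kcal/mol barrier at B3LYP-D3(BJ)/def2-SVP in the gas phase, in electronic energy, above the separated molecules. The step as a whole comes out with a -51.0 kcal/mol reaction energy at B3LYP-D3(BJ)/def2-SVP in the gas phase, in electronic energy, between the separate, relaxed molecules of the two sides.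

Now change the basis set alone. What does B3LYP-D3(BJ)/def2-TZVP make of the same structures? On those geometries you get a 5.9 kcal/mol barrier at B3LYP-D3(BJ)/def2-TZVP//B3LYP-D3(BJ)/def2-SVP in the gas phase, in electronic energy, above the separated molecules. Beside it stands a -43.8 kcal/mol reaction energy at B3LYP-D3(BJ)/def2-TZVP//B3LYP-D3(BJ)/def2-SVP in the gas phase, in electronic energy, between the separate, relaxed molecules of the two sides. In electronic energy in the gas phase, the change from B3LYP-D3(BJ)/def2-SVP to B3LYP-D3(BJ)/def2-TZVP//B3LYP-D3(BJ)/def2-SVP raises the barrier, counted from the separated molecules, by 3.7 kcal/mol.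

Next, a different functional, back on the first basis set: what about ωB97X-D/def2-SVP? You get a 3.9 kcal/mol barrier at ωB97X-D/def2-SVP//B3LYP-D3(BJ)/def2-SVP in the gas phase, in electronic energy, above the separated molecules. With it comes a -62.6 kcal/mol reaction energy at ωB97X-D/def2-SVP//B3LYP-D3(BJ)/def2-SVP in the gas phase, in electronic energy, between the separate, relaxed molecules of the two sides. In electronic energy in the gas phase, the change from B3LYP-D3(BJ)/def2-SVP to ωB97X-D/def2-SVP//B3LYP-D3(BJ)/def2-SVP raises the barrier, counted from the separated molecules, by 1.7 kcal/mol.

Keep that functional and take the next basis set, ωB97X-D/def2-TZVP. Here you read a 7.1 kcal/mol barrier at ωB97X-D/def2-TZVP//B3LYP-D3(BJ)/def2-SVP in the gas phase, in electronic energy, above the separated molecules. The two sides of the step are separated by a -56.3 kcal/mol reaction energy at ωB97X-D/def2-TZVP//B3LYP-D3(BJ)/def2-SVP in the gas phase, in electronic energy, between the separate, relaxed molecules of the two sides. In electronic energy in the gas phase, the change from B3LYP-D3(BJ)/def2-SVP to ωB97X-D/def2-TZVP//B3LYP-D3(BJ)/def2-SVP raises the barrier, counted from the separated molecules, by 4.9 kcal/mol.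

Two levels remain. What does PBE0-D3(BJ)/def2-TZVP say? On the same geometries you find a 4.0 kcal/mol barrier at PBE0-D3(BJ)/def2-TZVP//B3LYP-D3(BJ)/def2-SVP in the gas phase, in electronic energy, above the separated molecules. For the whole step you find a -55.1 kcal/mol reaction energy at PBE0-D3(BJ)/def2-TZVP//B3LYP-D3(BJ)/def2-SVP in the gas phase, in electronic energy, between the separate, relaxed molecules of the two sides. In electronic energy in the gas phase, the change from B3LYP-D3(BJ)/def2-SVP to PBE0-D3(BJ)/def2-TZVP//B3LYP-D3(BJ)/def2-SVP raises the barrier, counted from the separated molecules, by 1.8 kcal/mol.

And M06-2X/def2-TZVP? On those geometries the answer is a 6.7 kcal/mol barrier at M06-2X/def2-TZVP//B3LYP-D3(BJ)/def2-SVP in the gas phase, in electronic energy, above the separated molecules. For the whole step it has a -53.3 kcal/mol reaction energy at M06-2X/def2-TZVP//B3LYP-D3(BJ)/def2-SVP in the gas phase, in electronic energy, between the separate, relaxed molecules of the two sides. In electronic energy in the gas phase, the change from B3LYP-D3(BJ)/def2-SVP to M06-2X/def2-TZVP//B3LYP-D3(BJ)/def2-SVP raises the barrier, counted from the separated molecules, by 4.5 kcal/mol.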